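I start with the drawing: `Cl[C:7](=[CH2:6])[CH:8]=[O:5].CO[C:3](C)=[CH2:4]>>CO[C@@:3]1(C)[O:5][CH:8]=[C:7](Cl)[CH2:6][CH2:4]1`. C7 carries a chlorine and sits next to C8, the aldehyde carbon. C8 is double-bonded to O5. C6 is a methylene end on C7. C3 carries a methoxy group and a methyl group. C4 is a methylene end on C3. C6-C4 forms. O5-C3 forms. C7-C8 rises to a double bond. C6-C7 drops to a single bond. C8-O5 drops to a single bond. C4-C3 drops to a single bond. The product holds a six-membered ring.

As drawn, from left to right, this step is a hetero-Diels-Alder reaction of a heterodiene with an alkene.

I turn to a forecast made from the structures alone. The forecaster reasoned that the chlorine and the formyl group should pull electron density out of the heterodiene. It reasoned that the methoxy group should push density into the alkene. The forecaster concluded that this match should keep the barrier down. The forecaster argued that C4 should be the nucleophilic end of the alkene. It argued that C6 should be the electrophilic end of the conjugated system. C6-C4 should therefore change first. O5-C3 should close later, because C3 should build up cationic character. The forecaster expected one concerted stage through one transition state, with no intermediate. The forecaster reasoned that two new sigma bonds from two pi bonds should make the step exothermic. It reasoned that the transition state should therefore be early.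

Now I follow the path from the reactant end. Unless something else is named, barriers are counted from the complex of the two partners and given in electronic energy, in the gas phase, at B3LYP-D3(BJ)/def2-SVP. The bond orders are of Wiberg's kind, in the IAO basis.

I watch two pairs of atoms: C6 with C4, and O5 with C3. At 1% of the stretch of the path in which the bonds change, the electronic energy at B3LYP-D3(BJ)/def2-SVP in the gas phase is 3.3 kcal/mol above the complex of the two partners, with C6-C4 at 2.57 Å (bond order 0.09), O5-C3 at 3.19 Å (0.01).

Where does the transition state lie? 26% of the stretch of the path in which the bonds change lies before the transition state.

I commit to the height of that saddle point next. The climb comes out as a 17.6 kcal/mol barrier at ωB97M-V/def2-TZVP//B3LYP-D3(BJ)/def2-SVP in the gas phase, in electronic energy, above the complex of the two partners. Beside it stands an 11.4 kcal/mol barrier at B3LYP-D3(BJ)/def2-SVP in the gas phase, in electronic energy, above the complex of the two partners. The blind forecast of 22.0 kcal/mol for the barrier in electronic energy above the complex of the two partners at B3LYP-D3(BJ)/def2-SVP in the gas phase turned out 10.6 kcal/mol too high.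

Now the place of the transition state by bond order. The blind forecast that the transition state would be early holds: the two forming bonds have made 32% of their change in bond order at the transition state, on average: by that measure (under 40% early, over 60% late) it is early; where it lies on the way, in per cent of the stretch, is another measure.

Do the two forming bonds change together or one after the other? The blind forecast that C6-C4 would change before O5-C3 along the path holds: along the path O5-C3 lags behind C6-C4. C6-C4 is half changed at 24% of the stretch of the path in which the bonds change, and O5-C3 is half changed at 79% of that stretch.

The blind forecast that the path would run in one stage does not hold: the path runs in two stages through a single transition state, with no minimum between them.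

I go back to C6-C4 and O5-C3 once more. At 50% of the stretch of the path in which the bonds change, the electronic energy at B3LYP-D3(BJ)/def2-SVP in the gas phase is 9.5 kcal/mol above the complex of the two partners, with C6-C4 at 1.64 Å (bond order 0.83), O5-C3 at 2.67 Å (0.15).

The path goes on beyond the point at 50% of that stretch: the energy there is still 38.2 kcal/mol above the minimum at the product end of the path. The step has a reaction energy of -28.7 kcal/mol at B3LYP-D3(BJ)/def2-SVP in the gas phase, in electronic energy, between the minima at the two ends of the path.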